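`C=[C:5](C)[CH2:1][C:9](=[O:7])[NH2:6]`

Question: what does replacing the hydrogen on C5 by a methyl group do to the barrier and to the transition state of this fragmentation of an unsaturated amide?

Three bonds carry the change. C5-N6 forms, C1-C5 breaks and C9-N6 breaks. The four atoms C1, C5, N6 and C9 make up a ring of four at the saddle point. The methyl member is `C=[C:5](C)[CH2:1][C:9](=[O:7])[NH2:6]>>[O:7]=[C:9]=[CH2:1].C=[C:5](C)[NH2:6]`, and its reactant is `C=[C:5](C)[CH2:1][C:9]([NH2:6])=[O:7]`. The hydrogen member has the reactant `C=[CH:5][CH2:1][C:9]([NH2:6])=[O:7]` and gives `C=[CH:5][NH2:6]` beside the same ketene fragment `C=C=O`. The varied group sits directly on C5, an atom that takes on one bond and gives up another. How high is each barrier? Which bonds at C5 respond to the group?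

On conventions, energies are given in electronic energy at B3LYP-D3/TZVP in the gas phase, unless something else is named, and a barrier is counted from the reactant as the data set optimised it on its own. The energies are the RGD1 data set's own, at B3LYP-D3/TZVP; the set assigned each saddle point to its reaction with a trained classifier and reports no path followed from any of them at a DFT level; bond orders and charges are ours, at B3LYP-D3(BJ)/def2-SVP on the data set's geometries. For the barrier, the calculation gives that going from the hydrogen member to the methyl member raises the barrier in electronic energy at B3LYP-D3/TZVP in the gas phase (above the reactant as the data set optimised it on its own) by 1.3 kcal/mol, from 92.5 kcal/mol to 93.8 kcal/mol.

Now the two saddle points, side by side; bond orders are Wiberg bond orders in the IAO basis, at B3LYP-D3(BJ)/def2-SVP on the data set's geometries. C5 bears the group. The bond to ask about at the head of the list is the new one to nitrogen: the calculation finds that the share of its change in bond order that N6-C5 has made at the transition state of the hydrogen member, 61%, and the share of its change in bond order that C5-N6 has made at the transition state of the methyl member, 58%, are about the same. Next comes the other bond at C5, the one to the methylene carbon, where the share of its change in bond order that C1-C5 has made at the transition state of the hydrogen member, 41%, and that at the transition state of the methyl member, 44%, are about the same. The third bond does not touch C5, and for it the share of its change in bond order that C9-N6 has made at the transition state of the hydrogen member, 37%, and that at the transition state of the methyl member, 35%, are about the same.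

Within the hydrogen member, how do the three bonds stand against each other? The calculation says that at the transition state of the hydrogen member, C1-C5 is less advanced than N6-C5, and that at the transition state of the hydrogen member, C9-N6 is less advanced than N6-C5. For the two breaking bonds, C1-C5 and C9-N6 are about equally far along at the transition state of the hydrogen member.

Averaged over the three bonds, the mean share of their change in bond order that the three forming and breaking bonds have made at the transition state of the hydrogen member, 46%, and that at the transition state of the methyl member, 45%, are about the same. On position, the transition state is central in both members. How evenly do the bonds change? Here the synchronicity at the transition state of the hydrogen member, 0.84, and that at the transition state of the methyl member, 0.87, are about the same. What remains is the energy of the two product molecules against the reactant, and the calculation gives that the reaction energy in electronic energy at B3LYP-D3/TZVP in the gas phase (between the molecules of the two sides, each as the data set optimised it on its own) for the hydrogen member, 37.6 kcal/mol, and that for the methyl member, 37.6 kcal/mol, are about the same.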